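`c1ccc(C[C:2](CSc2cnnn2-c2ccccc2)=[O:4])cc1.[IrH+:7]1<-2<-3<-4<-5(<-[c-]6([c]5(C)[c]4(C)[c]2(C)[c]63C)C)<-[NH2:5]CC[N:3]1S(=O)(=O)C`

Start at the metal, where everything in this pairing of a benzyl ketone with an iridium hydride complex turns on what Ir7 holds: `c1ccc(C[C:2](CSc2cnnn2-c2ccccc2)=[O:4])cc1.[IrH+:7]1<-2<-3<-4<-5(<-[c-]6([c]5(C)[c]4(C)[c]2(C)[c]63C)C)<-[NH2:5]CC[N:3]1S(=O)(=O)C>>c1ccc(C[C@H:2](CSc2cnnn2-c2ccccc2)[OH:4])cc1.[Ir+:7]<-1<-2<-3<-45(<-[c]6([c]4(C)[c]1([c-]3([c]26C)C)C)C)[N:3](CC[NH:5]5)S(=O)(=O)C`. The ligands on Ir7 at the start include pentamethylcyclopentadienyl and a mesylated ethylenediamine. Ir7 also holds the hydrogen H7, and the amine nitrogen N5, bonded to Ir7, carries H5. The sulfonylated nitrogen N3 sits at the other end of the ethane bridge and is bonded to Ir7 as well. On the ketone, C2 is bonded to O4, to a benzyl group and to a methylene ending in a sulfur-linked phenyl triazole ring. The charges drawn on the metal and on its ring cancel, and the complex is neutral. The two drawn molecules make up one complex at the start and at the end. The drawing shows a transfer of two hydrogens, one from iridium and one from nitrogen, to a carbonyl group. As the drawing has it, C2-H7 and O4-H5 form, and Ir7-H7 and N5-H5 break. The structures and energies were produced by a neural network potential named OrbMol v2. Read from the product side, C2 is now a secondary alcohol carbon and a stereocentre, and Ir7 stands bonded to N3 and N5 alongside its ring.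

The forecaster had the structures, the type of step, the method and a remark on the start, and no number. The forecaster judged the metal a strong, electron-rich hydride donor, with the methylated ring pushing density onto iridium and leaving Ir7-H7 hydridic. It reasoned that N3, a poor donor, readily took up a lone-pair role once H7 left, while the neutral amine N5 kept an acidic proton H5, further activated by its bond to the metal. It expected O4 to sit in the pocket hydrogen-bonded to H5, with an outer-sphere, concerted but asynchronous delivery in which the hydride moved first and O4, gaining negative charge, was captured late by H5. It judged C2 somewhat activated, a dialkyl type of carbonyl that was a weak electrophile on its own but felt withdrawal from the sulfur-bearing methylene and the electron-poor triazole ring. It reasoned that the benzyl group cost little in bulk and that its ring could gain dispersion contact with the methylated ring, though this also stabilised the starting complex. It expected a modest barrier, counted from the hydrogen-bonded minimum, with the gas phase penalising charge separation in the ion-pair-like saddle and keeping that saddle from being very low. It judged the saddle fairly central to slightly early for hydride transfer, with the hydride still far from carbon.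

Now the calculation. OrbMol v2 aims to copy ωB97M-V/def2-TZVPD, and a small network taught at that level on similar steps corrected the electronic energies. Electronic energies hold no zero-point energy, while a hydrogen moves in this step. Gas-phase electronic energy is meant, counted from the first minimum. The step has to clear a 17.5 kcal/mol barrier. The barrier counts from one conformer and arrangement of the partners, and a lower one may exist. The guess for the barrier, 10.5 kcal/mol, turned out 7.0 kcal/mol too low. The end lies at 0.1 kcal/mol against the start, which counts as level.

Track the hydride from the metal end. Ir7-H7 runs from 1.59 Å in the starting form to 1.93 Å at the top of the barrier. For Ir7-H7 at the saddle point the forecast stood at 1.74 Å, 0.19 Å too short. Then its carbon end. At the top of the barrier C2-H7 is 1.25 Å, in the final form 1.10 Å. On C2-H7 in the transition state the forecaster said 1.60 Å, which is 0.35 Å too long. At the saddle point the hydride lies nearer to carbon than to the metal but still bridges both, and the proton is on the move. The angle Ir7-H7-C2 is 150° at the top of the barrier.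

Then the proton. N5-H5 is 1.02 Å in the starting form and 1.13 Å at the top of the barrier. No length is given for O4-H5 at the transition state, where the method is less sure. In the final form O4-H5 is 0.98 Å.

Last, the frame around the moving atoms. O4-C2 is 1.22 Å in the starting form, 1.32 Å at the top of the barrier and 1.41 Å in the final form. In the starting form Ir7-N5 is 2.16 Å, at the top of the barrier 2.10 Å, in the final form 1.96 Å. Ir7-N3 moves from 2.13 Å in the starting form to 2.09 Å at the top of the barrier and to 2.04 Å in the final form.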